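`COC(OC)[C@H:3]1[C:1](=O)[CH:5]=[C:9]1C(F)(F)F`

Let us start with what sits on the board. We have a four-membered ring made of C1, C3, C9 and C5. C1 is the carbonyl carbon, and its oxygen stays with it throughout. C3 is the saturated ring carbon: it bears one hydrogen and the dimethoxymethyl group, and it is drawn as a stereocentre. C9 carries the trifluoromethyl group. C5 bears one hydrogen and shares the ring's double bond with C9. So the carbonyl carbon has two ring neighbours, C3 and C5, and the two substituted carbons, C3 and C9, are joined to each other.

Written out, the step is `COC(OC)[C@H:3]1[C:1](=O)[CH:5]=[C:9]1C(F)(F)F>>COC(OC)/[CH:3]=[C:9](/C(F)(F)F)[CH:5]=[C:1]=O`.

The step drawn here, read from left to right, is an electrocyclic ring opening of a cyclobutenone to a vinylketene.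

Now we read across the arrow. C1-C3 breaks, and the ring is gone. C1-C5 rises to a double bond, C9-C3 rises to a double bond, and C5-C9 drops to a single bond. On the right we have an open chain running C3, C9, C5, C1. The dimethoxymethyl group is still on C3, the trifluoromethyl group is still on C9, and the oxygen on C1 now ends a ketene.

What would one anticipate from these structures alone? The forecaster pictured a single conrotatory motion, with the stretching ring bond carrying the reorganizing double bonds along. That would give one transition state and no intermediate. It reasoned that a zwitterion or a diradical would lie far higher in energy, and that the trifluoromethyl group would polarize the transition state only slightly. The forecaster argued that opening the four-membered ring and building the extended conjugated ketene should take the step downhill, so the transition state should lie near the middle of the path. The forecaster mistakenly assumed that the dimethoxymethyl group would rotate outward (the drawn product has it cis to C5, so it rotates inward), and concluded that the barrier should carry no extra penalty. It inferred a height for that barrier from openings of this kind with ordinary substituents.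

Now we turn to the calculation, and we need two conventions on the board. Here they are: unless something else is named, an energy here is an electronic energy at B3LYP-D3(BJ)/def2-SVP in the gas phase, and a barrier is counted from the minimum at the reactant end of the path. Also, bond orders are Wiberg bond orders in the IAO basis.

One distance is the natural thing to follow along the path: C1-C3, the ring bond that breaks. We stop at a point on the climb and read that bond and the energy together.

2% into the stretch of the path in which the bonds change, the electronic energy at B3LYP-D3(BJ)/def2-SVP in the gas phase stands at 10.8 kcal/mol above the minimum at the reactant end of the path; C1-C3 is 1.65 Å long (bond order 0.85).

Where along this stretch does the top of the barrier stand? The transition state comes at 56% of the stretch of the path in which the bonds change. Concerning the place of that saddle point, the blind forecast that the transition state would be central holds: judged by how far the bond changes have come, the transition state is central.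

And how high is the top? The calculation gives a barrier of 27.4 kcal/mol in electronic energy above the minimum at the reactant end of the path at B3LYP-D3(BJ)/def2-SVP in the gas phase. Beside it stands a barrier of 29.6 kcal/mol in electronic energy above the minimum at the reactant end of the path at ωB97M-V/def2-TZVP//B3LYP-D3(BJ)/def2-SVP in the gas phase. The blind forecast of 29.0 kcal/mol for the barrier in electronic energy above the minimum at the reactant end of the path at B3LYP-D3(BJ)/def2-SVP in the gas phase was 1.6 kcal/mol too high, which counts as a hit.

Now we go over the top and look down the far side, where the same ring bond is still the one to read.

96% into the stretch of the path in which the bonds change, the electronic energy at B3LYP-D3(BJ)/def2-SVP in the gas phase stands at 17.9 kcal/mol above the minimum at the reactant end of the path; C1-C3 is 2.49 Å long (bond order 0.12). The point at 96% of that stretch is not the path's end: its energy stands 26.8 kcal/mol above the minimum at the product end of the path. The step comes out with a -8.9 kcal/mol reaction energy in electronic energy between the minima at the two ends of the path at B3LYP-D3(BJ)/def2-SVP in the gas phase. The blind forecast that the path would run in one stage holds: the path runs in one stage.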